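`COc1ccc([N+:3]([BH3-:8])=[CH2:5])cc1>>COc1ccc([N:3]([BH2:8])[CH3:5])cc1`

`FC(F)[N+:3]([BH3-:8])=[CH2:5]>>FC(F)[N:3]([BH2:8])[CH3:5]`

The two reactions shown share their class: either one, taken from left to right as drawn, is a hydride shift from boron to carbon in the Lewis adduct of a borane and an imine.

The single change between the two structures is the group on N3: a 4-methoxyphenyl group in the 4-methoxyphenyl member, a difluoromethyl group in the difluoromethyl member. The left-hand side of each reaction is one molecule in which N3 is bonded to B8 and joined to the methylene carbon C5 by a double bond. N3 bears a formal positive charge, and B8, which holds three hydrogens including H8, bears a formal negative charge. The right-hand side is one uncharged molecule in which B8 holds two hydrogens and C5 is a methyl carbon. The H8-C5 bond is new on the right-hand side, the B8-H8 bond is gone, and C5-N3 drops to a single bond. On the left-hand side the changed group stands directly on N3, an atom of the C5-N3 bond, beside C5 and B8. On the right-hand side it holds the same place on N3. In the 4-methoxyphenyl member a ring carbon is bonded to N3, and the methoxy group stands at the opposite end of the ring. In the difluoromethyl member the carbon bonded to N3 bears both fluorines.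

Both reaction energies are defined alike: the difference between the reactant and the product, each at its lowest located minimum, with the left-hand side subtracted; neither the kind of energy nor the medium changes: each number is an electronic reaction energy in the gas phase; the four numbers rest on the structures optimised at B3LYP-D3(BJ)/def2-SVP; two reaction energies within 1.0 kcal/mol of each other are too close to call; otherwise the more negative one is named as the lower.

The reaction energies at B3LYP-D3(BJ)/def2-SVP are -30.4 kcal/mol (the 4-methoxyphenyl member) and -38.8 kcal/mol (the difluoromethyl member), so that the difluoromethyl member lies 8.4 kcal/mol lower.

At ωB97M-V/def2-TZVP, -31.0 kcal/mol is computed as the reaction energy of the 4-methoxyphenyl member, -39.6 kcal/mol as that of the difluoromethyl member, so that the difluoromethyl member lies 8.6 kcal/mol lower.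

Run the difluoromethyl member's reaction forwards and the 4-methoxyphenyl member's backwards, on paper: the energy of that exchange is the difluoromethyl member's reaction energy less the 4-methoxyphenyl member's.

As the level changes, the 4-methoxyphenyl member's reaction energy shifts by -0.6 kcal/mol, the difluoromethyl member's by -0.8 kcal/mol; with its sign, the difference is -8.4 kcal/mol before and -8.6 kcal/mol after the change, 0.2 kcal/mol apart.

From 95 reactions of this class 130 pairs were formed and counted: 0.3 kcal/mol is the median size of a difference's change, 0.3 kcal/mol that of a reaction energy's shift; in eight pairs out of ten the change is 0.6 kcal/mol or less; a lower member can be named at B3LYP-D3(BJ)/def2-SVP in 86 pairs: at ωB97M-V/def2-TZVP the same member is lower in 79, the other in none, and the call is too close in 7; this pair was itself counted for the class.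

Looking ahead to the next pair of this class, take the difference as it stands at B3LYP-D3(BJ)/def2-SVP and use that value at ωB97M-V/def2-TZVP: eight pairs out of ten stay within 0.6 kcal/mol; the ranking is kept in 79 of 86 ranked pairs; single reaction energies are shifted no more than differences in this class: 0.3 kcal/mol against 0.3 kcal/mol in the median; the counts compare one setting with the other and give no verdict on either level.

In this pair the difference changes by 0.2 kcal/mol, within the rule's 0.6 kcal/mol; the ranking is the same both times: the difluoromethyl member lies lower at B3LYP-D3(BJ)/def2-SVP and at ωB97M-V/def2-TZVP.

How often such an estimate holds was counted on some computed cases of the class; for further cases it may hold less often.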